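I start with what is drawn. The reactant `C1[C@@H:2]2[N:3]=[CH:5][O:7][C@H:4]12` has two rings joined at C2 and C4. One is a three-membered carbon ring: C2, C4 and an unlabelled methylene carbon. The other is a five-membered ring: C2, N3, C5, O7, C4. N3 is double-bonded to C5. C5 carries one hydrogen and is also bonded to O7. O7 is bonded to C4.

Now the product, `C([CH:2]=[N+:3]=[CH-:5])[CH:4]=[O:7]`. It is an open chain. C4 has become an aldehyde carbon, and C4-O7 rises to a double bond. At the other end, N3-C2 rises to a double bond. N3 is drawn with a positive formal charge, C5 with a negative one. The methylene carbon still links C2 and C4.

I list what must go. O7-C5 breaks. C4-C2 breaks, and that bond is shared by both rings, so both rings open in the same step. Two bonds break and none forms.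

I want an energy now, so I fix the convention: the level is B3LYP-D3(BJ)/def2-SVP in the gas phase and the energies are given in electronic energy, unless something else is named; a barrier is counted from the minimum at the reactant end of the path. The saddle point and the minima on both sides were optimised there, and every other level is a single point on those structures.

How high is the barrier at the geometry's own level? What do the other two levels give for it? I take them in turn: keeping the structures of the saddle point and of the minima on both sides as B3LYP-D3(BJ)/def2-SVP gave them, the barrier in electronic energy above the minimum at the reactant end of the path in the gas phase is 39.3 kcal/mol at B3LYP-D3(BJ)/def2-SVP, 50.6 kcal/mol at M06-2X/def2-TZVP and 49.1 kcal/mol at ωB97M-V/def2-TZVP.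

What about the energy between the two minima? At the geometry's own level I read a reaction energy of 27.4 kcal/mol in electronic energy between the minima at the two ends of the path at B3LYP-D3(BJ)/def2-SVP in the gas phase. Next comes a reaction energy of 37.0 kcal/mol in electronic energy between the minima at the two ends of the path at M06-2X/def2-TZVP//B3LYP-D3(BJ)/def2-SVP in the gas phase. The third value is a reaction energy of 36.3 kcal/mol in electronic energy between the minima at the two ends of the path at ωB97M-V/def2-TZVP//B3LYP-D3(BJ)/def2-SVP in the gas phase.

Now the shifts of the barrier against the geometry's own level, same order. In electronic energy in the gas phase, the change from B3LYP-D3(BJ)/def2-SVP to M06-2X/def2-TZVP//B3LYP-D3(BJ)/def2-SVP raises the barrier, counted from the minimum at the reactant end of the path, by 11.3 kcal/mol. In electronic energy in the gas phase, the change from B3LYP-D3(BJ)/def2-SVP to ωB97M-V/def2-TZVP//B3LYP-D3(BJ)/def2-SVP raises the barrier, counted from the minimum at the reactant end of the path, by 9.8 kcal/mol.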